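Read the groups off the drawing with me: `C/[C:7](=[CH:4]/[C:1](c1ccoc1)=[O:3])[O:8][SiH:6](C)C>>C[C:7](/[CH:4]=[C:1](/c1ccoc1)[O:3][SiH:6](C)C)=[O:8]`. As drawn, from left to right, this step is a 1,5-shift of a silyl group between the two oxygens of a silyl enol ether of a 1,3-dicarbonyl compound. Take the left structure. What sits on C7? A methyl group, O8 and a double bond to C4, and C4 carries one hydrogen. O8 holds the silicon, Si6, which bears one hydrogen and two methyl groups. C1 is a ketone carbon: you see its double bond to O3, its single bond to C4, and a furan ring, joined through a ring carbon that has no bond to the ring oxygen. Across the C4-C7 double bond, O8 and C1 stand on the same side. Which bonds change? Si6 passes from O8 to O3: O8-Si6 breaks and O3-Si6 forms. C7-O8 rises to a double bond and C4-C7 drops to a single bond, while C1-C4 rises to a double bond and O3-C1 drops to a single bond. What do you have on the right? C7 is the ketone carbon, still with its methyl group, and O3 on C1 holds the silyl group. O3 and C7 stand on the same side of the C1-C4 double bond. A barrier is counted from the reactant at its lowest located minimum; every barrier here is an electronic energy at B3LYP-D3(BJ)/def2-SVP; every structure stays as optimised in the gas phase; a solvent model changes the energy alone. From a conductor-like polarizable continuum model of acetonitrile to the SMD (solvation model based on density) continuum model of acetonitrile this step's barrier goes from 5.3 kcal/mol to 5.0 kcal/mol; that makes a shift of -0.3 kcal/mol. Looking at all 171 counted steps of this class, the barrier shifts by a median of -0.2 kcal/mol, in eight of ten steps by -0.3 kcal/mol to -0.2 kcal/mol; this step is one of the counted; it lies at the lower edge of that span. Should a further step of the class come up, its barrier in the conductor-like model of acetonitrile less 0.2 kcal/mol stands for the one in the SMD model of acetonitrile, in most cases within 0.1 kcal/mol, the farthest that the span runs from its median; what the margin covers is the shift's spread among the counted steps, not a model's error. This step's barrier by the rule is 5.3 kcal/mol less 0.2 kcal/mol, which is 5.1 kcal/mol, and the calculation in the SMD model of acetonitrile has 5.0 kcal/mol; the gap, 0.1 kcal/mol, lies inside the margin; had nothing been taken off, 0.3 kcal/mol would lie between the two.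

How often such an estimate holds was counted on some computed cases of the class; for further cases it may hold less often.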